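`C[C:6]1=[CH:2][CH:5]=[CH:9]C1.C[N:3]=[O:1]>>C[C@:6]12C[C@H:9]([CH:5]=[CH:2]1)[O:1][N:3]2C`

`N#C[C:6]1=[CH:2][CH:5]=[CH:9]C1.C[N:3]=[O:1]>>C[N:3]1[C@:6]2(C#N)C[C@@H:9]([CH:5]=[CH:2]2)[O:1]1`

The pair shown is made of two reactions of a single class: from left to right as drawn, a hetero-Diels-Alder reaction of a diene with a heterodienophile each time.

Both reactions share one partner on the left-hand side, the nitroso compound `C[N:3]=[O:1]`, with a methyl group on N3 and a double bond between N3 and O1. Each also has a five-membered carbon ring on that side, with double bonds at C6-C2 and C5-C9: `C[C:6]1=[CH:2][CH:5]=[CH:9]C1` in the methyl member and `N#C[C:6]1=[CH:2][CH:5]=[CH:9]C1` in the cyano member. The right-hand side is a single bicyclic molecule, `C[N:3]1[O:1][C@H:9]2[CH:5]=[CH:2][C@:6]1(C)C2` in the methyl member and `C[N:3]1[O:1][C@@H:9]2[CH:5]=[CH:2][C@@:6]1(C#N)C2` in the cyano member. Its six-membered ring runs through C6, C2, C5, C9, O1 and N3, and the ring methylene carbon bridges C6 and C9.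

The right-hand side has two bonds that the left-hand side lacks: C6-N3 and C9-O1. C6-C2, C5-C9 and N3-O1 each drop to a single bond. C2-C5 rises to a double bond.

The one group changed stands on C6: a methyl group in the methyl member, a cyano group in the cyano member. On the left-hand side it sits directly on C6, an atom whose bonds change, at one end of the diene. On the right-hand side it is still on C6, which now also carries N3.

Which member has the lower, that is the more negative, reaction energy is said only for differences above 1.0 kcal/mol; what is compared throughout is the electronic reaction energy at B3LYP-D3(BJ)/def2-SVP; right-hand side less left-hand side, taken between the separate, relaxed molecules of the two sides: that is either member's reaction energy; in the solvent model no structure is relaxed again: reactants and products stand as optimised in the gas phase.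

In the gas phase the reaction energy of the methyl member is -18.8 kcal/mol and that of the cyano member -8.5 kcal/mol: the methyl member is lower in reaction energy by 10.3 kcal/mol.

In a conductor-like polarizable continuum model of acetonitrile the methyl member shows a reaction energy of -17.9 kcal/mol, the cyano member one of -6.3 kcal/mol, so that the methyl member lies 11.6 kcal/mol lower.

Run the cyano member's reaction forwards and the methyl member's backwards, on paper: the energy of that exchange is the cyano member's reaction energy less the methyl member's.

On going from the gas phase to the conductor-like model of acetonitrile the reaction energy of the methyl member shifts by +0.9 kcal/mol, the one of the cyano member by +2.2 kcal/mol; the difference between the two changes by 1.3 kcal/mol, from +10.3 kcal/mol to +11.6 kcal/mol.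

From 470 reactions of this class 479 pairs were formed and counted: a pair's difference changes by a median of 0.6 kcal/mol, against 2.1 kcal/mol for a reaction energy alone, both as sizes; in eight pairs out of ten the change is 1.3 kcal/mol or less; 337 pairs can be ranked in the gas phase, and in the conductor-like model of acetonitrile the ranking is unchanged in 318, reversed in 1 and lost, as too close, in 18; this pair was itself counted.

Looking ahead to the next pair of this class, estimate the difference in the conductor-like model of acetonitrile by the one in the gas phase; eight times out of ten the two lie within 1.3 kcal/mol; the lower member stays the lower in 318 of 337 pairs that can be ranked; for a single reaction energy the median shift is 2.1 kcal/mol, two times the difference's 0.6 kcal/mol or more; what is measured is the change of medium, not the error of the continuum model.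

The rule, applied to this pair, misses by 1.3 kcal/mol, within the 1.3 kcal/mol allowed; and the methyl member keeps the lower reaction energy from the gas phase to the conductor-like model of acetonitrile.

How often such an estimate holds was counted on some computed cases of the class; for further cases it may hold less often.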